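One starting structure, two ends. I start from `C1=N[C@H](c2ccncc2)C1`. It is a four-membered ring that carries a pyridine ring. I want the atoms, so I write it with labels: `c1cc([C@H:4]2[N:3]=[CH:8][CH2:7]2)ccn1`. C4 bears the pyridine ring and one hydrogen. C4 is bonded to N3 and to C7. N3 is double-bonded to C8. C8 is bonded to C7, the methylene end of the ring.

Now I open the ring. C7-C4 breaks. C7-C8 rises to a double bond. N3-C4 rises to a double bond. C8-N3 drops to a single bond. I now have a chain. It holds two double bonds, N3-C4 and C7-C8, linked through the single bond C8-N3. The pyridine ring stays on C4.

I write the change out for each path: `c1cc([C@H:4]2[N:3]=[CH:8][CH2:7]2)ccn1>>c1cc(/[CH:4]=[N:3]\[CH:8]=[CH2:7])ccn1` on one, `c1cc([C@H:4]2[N:3]=[CH:8][CH2:7]2)ccn1>>c1cc(/[CH:4]=[N:3]/[CH:8]=[CH2:7])ccn1` on the other. I compare the two lists of bonds. The same four bonds change on both paths. Each path is a single step, with one transition state between ring and chain. What differs is the name at the new N3-C4 double bond. One path ends in the Z-imine, `C=C/N=C\c1ccncc1`. The other ends in the E-imine, `C=C/N=C/c1ccncc1`.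

That leaves me with questions. Where on each path does the transition state stand? How high is each barrier? Does anything in the breaking of C7-C4 set the two apart? Where do the two product sides lie? I take them in turn.

Position comes first, and I fix my terms for it. Charges are IAO charges and bond orders are Wiberg bond orders in the IAO basis, at B3LYP-D3(BJ)/def2-SVP. On position along the path, the transition state is central in both paths.

Now the heights. I need one zero for both paths, and the ring is common to both. The level is ωB97M-V/def2-TZVP//B3LYP-D3(BJ)/def2-SVP in the gas phase and the energies are given in electronic energy, unless something else is named; a barrier is counted from the reactant at its lowest located minimum. I follow each path to its saddle point and set the two barriers side by side. In the calculation, going from the E-imine path to the Z-imine path raises the barrier in electronic energy above the reactant at its lowest located minimum at ωB97M-V/def2-TZVP//B3LYP-D3(BJ)/def2-SVP in the gas phase by 7.7 kcal/mol, from 31.1 kcal/mol to 38.8 kcal/mol. With both barriers in hand, the E-imine path is favoured over the Z-imine path, of the paths computed.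

Next I go back to the bond that breaks, C7-C4, and to its two atoms. Here, the two paths are about the same in the share of its change in bond order that C7-C4 has made, the charge on C7 and the charge on C4, all at the transition state.

I turn to the product sides. As drawn, the two imines differ at one double bond. The reaction energy in electronic energy between the separate, relaxed molecules of the two sides at ωB97M-V/def2-TZVP//B3LYP-D3(BJ)/def2-SVP in the gas phase on the E-imine path, -7.9 kcal/mol, is lower than that on the Z-imine path, -1.9 kcal/mol.

One last look at the two barriers. The barrier in electronic energy above the reactant at its lowest located minimum at B3LYP-D3(BJ)/def2-SVP in the gas phase on the Z-imine path, 34.3 kcal/mol, is higher than that on the E-imine path, 27.0 kcal/mol.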